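`C=[CH:2][C:4](=[O:1])[C:8](C)=[C:6](N)N`

A: Start with the bonds. C6-C2 forms and C4-C2 breaks. The vinyl carbon C2 leaves the carbonyl carbon C4 and ends on C6, the carbon that carries the two amino groups.

B: Show me both ends of the step.

A: The reactant is `C=[CH:2][C:4](=[O:1])[C:8](C)=[C:6](N)N`, the product `C=[CH:2][C:6](N)(N)[C:8](C)=[C:4]=[O:1]`. C8, the carbon with the methyl group, joins C4 and C6 in both structures. C6-C8 drops to a single bond. C4-C8 rises to a double bond. C4 keeps O1 and is then double-bonded on both sides.

B: So C2 moves across a chain of three carbons. Which atoms make up the ring at the saddle point?

A: C2, C4, C8 and C6; the reacting atoms form a ring of four there.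

B: Then two things are open. How high is the barrier for this shift? And how much does that number move when the same structures are evaluated at other levels?

A: The convention comes in here: the level is B3LYP-D3(BJ)/def2-SVP in the gas phase and the energies are given in electronic energy, unless something else is named; a barrier is counted from the minimum at the reactant end of the path. The saddle point and the minima on both sides were optimised once, at that level, and every other level is a single point on those structures.

B: Take the dispersion term by itself, then.

A: At B3LYP-D3(BJ)/def2-SVP, in electronic energy, the D3(BJ) dispersion term moves the barrier, counted from the minimum at the reactant end of the path, by 0.1 kcal/mol, which counts as about the same.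

B: And the two levels with the triple-zeta basis set?

A: Going from B3LYP-D3(BJ)/def2-SVP to M06-2X/def2-TZVP//B3LYP-D3(BJ)/def2-SVP, in electronic energy in the gas phase, raises the barrier, counted from the minimum at the reactant end of the path, by 2.7 kcal/mol.

B: The other one?

A: Going from B3LYP-D3(BJ)/def2-SVP to ωB97M-V/def2-TZVP//B3LYP-D3(BJ)/def2-SVP, in electronic energy in the gas phase, raises the barrier, counted from the minimum at the reactant end of the path, by 1.8 kcal/mol.

B: Those are the shifts. What are the barriers themselves, in the same order?

A: At the starting level the calculation gives a barrier of 61.4 kcal/mol in electronic energy above the minimum at the reactant end of the path at B3LYP-D3(BJ)/def2-SVP in the gas phase. Leaving out the dispersion term, it gives a barrier of 61.5 kcal/mol in electronic energy above the minimum at the reactant end of the path at B3LYP/def2-SVP//B3LYP-D3(BJ)/def2-SVP in the gas phase.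

B: Go on.

A: Next the calculation gives a barrier of 64.2 kcal/mol in electronic energy above the minimum at the reactant end of the path at M06-2X/def2-TZVP//B3LYP-D3(BJ)/def2-SVP in the gas phase. The fourth value it gives is a barrier of 63.2 kcal/mol in electronic energy above the minimum at the reactant end of the path at ωB97M-V/def2-TZVP//B3LYP-D3(BJ)/def2-SVP in the gas phase.

B: That leaves the product side. Where does the product minimum stand relative to the reactant minimum?

A: For the starting level the calculation gives a reaction energy in electronic energy between the minima at the two ends of the path at B3LYP-D3(BJ)/def2-SVP in the gas phase that comes to 24.6 kcal/mol. Its counterpart lacking the dispersion term has a reaction energy in electronic energy between the minima at the two ends of the path at B3LYP/def2-SVP//B3LYP-D3(BJ)/def2-SVP in the gas phase that comes to 24.8 kcal/mol.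

B: And the remaining two levels?

A: One has a reaction energy in electronic energy between the minima at the two ends of the path at M06-2X/def2-TZVP//B3LYP-D3(BJ)/def2-SVP in the gas phase that comes to 19.9 kcal/mol. The other has a reaction energy in electronic energy between the minima at the two ends of the path at ωB97M-V/def2-TZVP//B3LYP-D3(BJ)/def2-SVP in the gas phase that comes to 19.6 kcal/mol.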